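The nitro member: `O=[N+]([O-])[C@H:3]1[CH2:7][C:8](c2ccccc2)=[N:4]1>>O=[N+]([O-])/[CH:3]=[N:4]\[C:8](c1ccccc1)=[CH2:7]`

The cyclopropyl member: `c1ccc([C:8]2=[N:4][C@H:3](C3CC3)[CH2:7]2)cc1>>c1ccc([C:8](/[N:4]=[CH:3]\C2CC2)=[CH2:7])cc1`

As drawn, from left to right, either reaction is a four-electron ring opening of a 1-azetine.

One group is swapped between the two: C3 carries a nitro group in the nitro member and a cyclopropyl group in the cyclopropyl member. Everything else in the reactants is drawn alike. Each reactant is a four-membered ring with a phenyl substituent. Going round it, C3 is bonded to N4 and to the methylene carbon C7, C7 to C8, and C8 to N4 by a double bond; the phenyl group is on C8, and C3 also holds one hydrogen. The bond changes are the same in both reactions. C7-C3 breaks, and that opens the ring; no pair of atoms that starts apart ends up bonded. As drawn, N4-C3 rises to a double bond, C7-C8 rises to a double bond, and C8-N4 drops to a single bond. The swapped group is attached directly to C3, an atom of the breaking bond, and stays there. Each product is an open chain running from C3 through N4 and C8 to a terminal methylene at C7, with the phenyl group on C8. The nitro member ends with the nitro group on C3, the cyclopropyl member with the cyclopropyl group on C3.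

No lower barrier is named where the two lie within 1.0 kcal/mol; no structure is optimised anew for either level: the geometries are those of B3LYP-D3(BJ)/def2-SVP; the kind of energy and the medium stay the same throughout: electronic energy, in the gas phase; a barrier means, for both members, the height above the reactant at its lowest located minimum. The nitro member comes to a barrier of 36.4 kcal/mol at B3LYP/def2-SVP, the cyclopropyl member to one of 37.6 kcal/mol: the nitro member has the lower one, by 1.2 kcal/mol. At B3LYP-D3(BJ)/def2-SVP the calculation gives 35.1 kcal/mol for the nitro member and 36.6 kcal/mol for the cyclopropyl member: the two lie 1.5 kcal/mol apart, and the nitro member has the lower barrier. The nitro member's barrier moves by -1.3 kcal/mol from B3LYP/def2-SVP to B3LYP-D3(BJ)/def2-SVP, the cyclopropyl member's by -1.0 kcal/mol: the gap (the cyclopropyl member's barrier less the nitro member's) goes from +1.2 kcal/mol to +1.5 kcal/mol and so moves by 0.3 kcal/mol. Among 399 counted pairs that 336 reactions of the class form, the sizes of the moves have these medians: 0.3 kcal/mol for a barrier, 0.2 kcal/mol for a gap; for eight of ten gaps the move is 0.8 kcal/mol or less; 266 of the pairs have a gap that is called at B3LYP/def2-SVP: at B3LYP-D3(BJ)/def2-SVP the order is kept in 254 of these, turned round in none and too close to call in 12; the count holds this pair too. If a further pair of this class is in question, what the gap is at B3LYP/def2-SVP serves as the estimate at B3LYP-D3(BJ)/def2-SVP, and 0.8 kcal/mol is what eight of ten keep within; a barrier by itself moves by 0.3 kcal/mol in the median, more than a gap (0.2 kcal/mol) but less than twice as far; none of these numbers says how accurate either level is. This pair's gap moves by 0.3 kcal/mol, within the 0.8 kcal/mol that eight of ten keep; and the order stands: the lower barrier is the nitro member's at B3LYP/def2-SVP and at B3LYP-D3(BJ)/def2-SVP.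

How often such an estimate holds was counted on some computed cases of the class; for further cases it may hold less often.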